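Which groups sit on the reacting atoms of `c1ccc([C@H:8]([CH:6]=[CH2:5])[O:9][C:4]#[N:7])cc1>>c1ccc(/[CH:8]=[CH:6]/[CH2:5][N:7]=[C:4]=[O:9])cc1`? C8 carries a phenyl group, one hydrogen, the oxygen O9 and a vinyl group made of C6 and C5, and it is the one stereocentre of the reactant. O9 links C8 to C4, and C4 is joined by a triple bond to N7, so C4 and N7 form the cyano group of the cyanate. C6 bears one hydrogen, and C5 is the methylene end of the vinyl group, with two hydrogens.

The step drawn here, read from left to right, is a [3,3]-sigmatropic rearrangement of an allylic cyanate or thiocyanate to an isocyanate or isothiocyanate.

Which bonds change between these atoms? The bond N7-C5 forms, joining the nitrogen of the cyano group to the methylene end of the vinyl group. The bond O9-C8 breaks, so the oxygen parts from the carbon that bears the phenyl group. Within the cyanate, C4-O9 rises to a double bond and N7-C4 drops to a double bond. Within the carbon chain, C8-C6 rises to a double bond and C6-C5 drops to a single bond.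

Which atoms make up the ring of the reaction? At the saddle point, C4, N7, C5, C6, C8 and O9 form a ring of six atoms.

What is new in the product `[O:9]=[C:4]=[N:7][CH2:5]/[CH:6]=[CH:8]/c1ccccc1`? It holds an isocyanate group, made of N7, C4 and O9 and attached through N7 to the methylene carbon C5. Its new carbon-carbon double bond is drawn trans, with the phenyl group on C8. The product has no stereocentre.

Both barriers are electronic energies in the gas phase, counted from the reactant at its lowest located minimum, on geometries from B3LYP-D3(BJ)/def2-SVP.

This step's barrier reads 9.2 kcal/mol at B3LYP-D3(BJ)/def2-SVP and 14.7 kcal/mol at ωB97M-V/def2-TZVP, a move by +5.5 kcal/mol.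

Eight of ten of the 165 steps of its class computed alike show a move between +4.1 kcal/mol and +6.9 kcal/mol, with a median of +5.1 kcal/mol: this step lies inside that span.

In eight of ten or more of these steps the class's median, added to the barrier at B3LYP-D3(BJ)/def2-SVP, gave the barrier at ωB97M-V/def2-TZVP to within 1.8 kcal/mol: on a next step of the class computed alike allow for that much.

On this step itself 9.2 kcal/mol with the median added gives 14.3 kcal/mol, 0.4 kcal/mol from the 14.7 kcal/mol at ωB97M-V/def2-TZVP: within that allowance.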